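The trifluoromethyl member: `CC(C)[C:7]#[N+:2][O-:3].C[C:1](C(F)(F)F)=[CH2:4]>>CC(C)[C:7]1=[N:2][O:3][C@:1](C)(C(F)(F)F)[CH2:4]1`. The fluoro member: `CC(C)[C:7]#[N+:2][O-:3].C[C:1](F)=[CH2:4]>>CC(C)[C:7]1=[N:2][O:3][C@@:1](C)(F)[CH2:4]1`.

Taken from left to right as drawn, the one reaction is a 1,3-dipolar cycloaddition of a nitrile oxide to an alkene and so is the other.

One swap separates the two: the trifluoromethyl member has a trifluoromethyl group on C1 where the fluoro member has a fluorine atom. Left-hand side, in both: the same nitrile oxide, with an isopropyl group on C7, C7 triple-bonded to N2, N2 positive, and O3 negative on N2; plus an alkene, C1 double-bonded to the methylene end C4, with C1 also carrying a methyl group and the changed group. Right-hand side, in both: one molecule, with a ring of five atoms running C7, N2, O3, C1, C4. New on the right are C7-C4 and O3-C1, two bonds that link the two molecules of the left-hand side. C7-N2 is a double bond on the right, and C4-C1 a single bond. The formal charges on N2 and O3 are gone. No connection between atoms is lost outright. Where the group sits: directly on C1, an atom whose bonds change, on both sides of each reaction. On the left, C1 is an alkene carbon; on the right, it is the ring carbon bonded to O3 and C4. In the trifluoromethyl member the atom on C1 is the group's carbon, with the three fluorines one bond out; in the fluoro member the fluorine itself is bonded to C1.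

Reaction energies are ranked with their signs, the more negative being the lower, and not ranked at 1.0 kcal/mol or less apart; either member's reaction energy is a difference between the separate, relaxed molecules of the two sides: right-hand side less left-hand side; neither the kind of energy nor the medium changes: each number is an electronic reaction energy in the gas phase; at neither level is a structure relaxed again: reactants and products stand as optimised at B3LYP-D3(BJ)/def2-SVP. The trifluoromethyl member's reaction energy at B3LYP-D3(BJ)/def2-SVP amounts to -45.0 kcal/mol, the fluoro member's to -50.4 kcal/mol; the difference comes to 5.4 kcal/mol, and the lower value belongs to the fluoro member. Taken at B3LYP-D3(BJ)/def2-TZVP, the reaction energy is -39.4 kcal/mol in the trifluoromethyl member's case and -45.3 kcal/mol in the fluoro member's; the two differ by 5.9 kcal/mol, with the fluoro member the lower. On paper, the fluoro member's reaction forwards and the trifluoromethyl member's backwards add up to an exchange, whose energy is the fluoro member's reaction energy less the trifluoromethyl member's. From B3LYP-D3(BJ)/def2-SVP to B3LYP-D3(BJ)/def2-TZVP, +5.6 kcal/mol is the shift of the trifluoromethyl member's reaction energy and +5.1 kcal/mol that of the fluoro member's; the difference between the two changes by 0.5 kcal/mol, from -5.4 kcal/mol to -5.9 kcal/mol. For this class the count runs over 865 pairs, which draw on 961 reactions: a reaction energy shifts by 4.4 kcal/mol in the median, a difference by 0.5 kcal/mol (sizes only); eight in ten differences change by 0.9 kcal/mol at most; a lower member is named at B3LYP-D3(BJ)/def2-SVP in 624 pairs; at B3LYP-D3(BJ)/def2-TZVP that member stays lower in 541, gives way in none, and the call is too close in 83; this pair was itself counted. On a further pair from this class, no correction is applied: the difference at B3LYP-D3(BJ)/def2-SVP is taken over at B3LYP-D3(BJ)/def2-TZVP, and eight times out of ten that misses by 0.9 kcal/mol or less; of the 624 ranked pairs the ranking survives in 541; one reaction energy alone shifts by 4.4 kcal/mol in the median, at least double the 0.5 kcal/mol of a difference; whether either level is right in itself, these counts do not say. Carried over unchanged, this pair's difference would be off by 0.5 kcal/mol, within the 0.9 kcal/mol allowed; the fluoro member stays the lower member, at B3LYP-D3(BJ)/def2-SVP and at B3LYP-D3(BJ)/def2-TZVP.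

How often such an estimate holds was counted on some computed cases of the class; for further cases it may hold less often.

The reaction energies are better taken from ωB97M-V/def2-TZVP, which on the same geometries gives -51.1 kcal/mol for the trifluoromethyl member and -57.0 kcal/mol for the fluoro member.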